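Take this reaction as drawn, and look at the groups on its reacting atoms: `Cl[C:2]#[N+:1][O-:4].CC[C:7]#[C:8]C(=O)OC>>CC[c:7]1[c:2](Cl)[n:1][o:4][c:8]1C(=O)OC`. On the left you have two molecules. What does C2 carry? It carries a chlorine atom and a triple bond to N1. N1 bears a formal positive charge and is joined to O4, which bears a formal negative charge, so this partner is a nitrile oxide with chlorine on its carbon end. The other partner is an alkyne. What sits on its triple bond? C7 carries an ethyl group, and C8 carries the methyl ester group, whose carbonyl carbon is the next atom along from C8.

Now you read across to the right side. The product is an isoxazole, a five-membered ring built from C7, C2, N1, O4 and C8. Which bonds are new? C2-C7 forms and O4-C8 forms, so two new bonds close the ring. Does anything leave? Nothing does: every atom of both molecules stands in the product. The chlorine stays on C2, the ethyl group stays on C7, and the ester group stays on C8. You therefore find the ethyl group on the ring carbon next to the chlorine-bearing carbon, and the ester group on the ring carbon next to O4. C2-N1 and C7-C8 are drawn as triple bonds on the left and as ring bonds on the right, and the formal charges on N1 and O4 are gone.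

Between the two sides stands one saddle point, where the reacting atoms form a ring of five atoms. How high is it, and how far does its height differ from one setting to another?

No structure was relaxed in a solvent: each number there rests on single points at the gas-phase geometries and is set against the gas phase; energies are electronic, at B3LYP-D3(BJ)/def2-SVP, the barrier counted from the complex of the two partners; 0.5 kcal/mol or less counts as about the same. The calculation finds a barrier of 13.2 kcal/mol in the gas phase. The conductor-like model raises the barrier by 0.6 kcal/mol in acetonitrile and raises it by 0.3 kcal/mol in toluene: the second counts as about the same as in the gas phase. SMD raises the barrier by 0.5 kcal/mol in acetonitrile and raises it by 0.4 kcal/mol in toluene: both count as about the same as in the gas phase. For each solvent the two continuum models, the conductor-like one and SMD, give barriers within 0.5 kcal/mol of each other. Charges are IAO charges. The labelled atoms are C2, N1 and O4 of the nitrile oxide and C7 and C8 of the alkyne: C2-C7 and O4-C8 form, while C2-N1, N1-O4 and C7-C8 decrease in bond order. Signs aside, the labelled atoms bear 0.22 e less charge at the transition state than at the reactant end of the path. Take 100 steps computed alike whose labelled atoms bear over 0.10 e less charge, signs aside, at the transition state: acetonitrile in the conductor-like model lowers the barrier in 31 of them, leaves it about the same in 36 and raises it in 33; this step is among the 33 with the higher barrier; in SMD acetonitrile leaves this step's barrier about the same.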